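`Cl[C:7]#[N+:5][O-:3].CC(=O)/[CH:1]=[CH:6]/C(F)(F)F`

Two bonds have to be made: C7-C1 forms between the chlorine-bearing carbon of `Cl[C:7]#[N+:5][O-:3]` and the alkene carbon next to the acetyl group of `CC(=O)/[CH:1]=[CH:6]/C(F)(F)F`, and O3-C6 forms between the oxide oxygen and the alkene carbon that carries the trifluoromethyl group. In the drawn structures C7-N5 drops to a double bond and C1-C6 drops to a single bond. The product `CC(=O)[C@@H:1]1[C:7](Cl)=[N:5][O:3][C@H:6]1C(F)(F)F` holds a five-membered ring. At the saddle point the reacting atoms C1, C7, N5, O3 and C6 form a ring of five atoms, with the acetyl carbonyl group s-cis to the reacting C1-C6 double bond. How high does this saddle point lie, and how does the answer depend on the kind of energy and on the level at which it is quoted?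

A convention is needed before any energy is named: the level is ωB97M-V/def2-TZVP//B3LYP-D3(BJ)/def2-SVP in the gas phase and the energies are given in electronic energy, unless something else is named; a barrier is counted from the separated molecules. Under this convention the saddle point shows a barrier of 7.1 kcal/mol in electronic energy above the separated molecules at ωB97M-V/def2-TZVP//B3LYP-D3(BJ)/def2-SVP in the gas phase.

What happens on passing from one kind of energy to the next? With the vibrational ground state included, the calculation finds a barrier of 7.9 kcal/mol in electronic energy with zero-point energy above the separated molecules at ωB97M-V/def2-TZVP//B3LYP-D3(BJ)/def2-SVP in the gas phase. The thermal terms then lead to a barrier of 7.0 kcal/mol in enthalpy above the separated molecules at ωB97M-V/def2-TZVP//B3LYP-D3(BJ)/def2-SVP in the gas phase. For the free energy, going from electronic energy to free energy (harmonic, 1 atm) at B3LYP-D3(BJ)/def2-SVP in the gas phase raises the barrier, counted from the separated molecules, by 14.8 kcal/mol. The resulting value is a barrier of 21.9 kcal/mol in free energy (harmonic, 1 atm) above the separated molecules at ωB97M-V/def2-TZVP//B3LYP-D3(BJ)/def2-SVP in the gas phase. Treating the low modes in another way yields a barrier of 21.1 kcal/mol in free energy (low modes after Grimme, 1 atm) above the separated molecules at ωB97M-V/def2-TZVP//B3LYP-D3(BJ)/def2-SVP in the gas phase. The standard state of a free energy for dissolved species is a fixed reference concentration of one mole per litre for every species, in place of the reference pressure used for gases. With the harmonic treatment and this other standard state the computed value is a barrier of 20.0 kcal/mol in free energy (harmonic, 1 M) above the separated molecules at ωB97M-V/def2-TZVP//B3LYP-D3(BJ)/def2-SVP in the gas phase.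

What do other levels give on the same geometries? Set side by side, the barrier in electronic energy above the separated molecules in the gas phase, always with the saddle point and the minima on both sides as optimised at B3LYP-D3(BJ)/def2-SVP, comes to 1.9 kcal/mol at B3LYP-D3(BJ)/def2-SVP, 5.4 kcal/mol at B3LYP-D3(BJ)/def2-TZVP, 6.4 kcal/mol at ωB97X-D/def2-SVP, 10.0 kcal/mol at ωB97X-D/def2-TZVP and 7.1 kcal/mol at ωB97M-V/def2-TZVP. Against the level of the geometry itself, going from B3LYP-D3(BJ)/def2-SVP to B3LYP-D3(BJ)/def2-TZVP//B3LYP-D3(BJ)/def2-SVP, in electronic energy in the gas phase, raises the barrier, counted from the separated molecules, by 3.5 kcal/mol. With the other functional in the same basis, going from B3LYP-D3(BJ)/def2-SVP to ωB97X-D/def2-SVP//B3LYP-D3(BJ)/def2-SVP, in electronic energy in the gas phase, raises the barrier, counted from the separated molecules, by 4.5 kcal/mol. With both changed, going from B3LYP-D3(BJ)/def2-SVP to ωB97X-D/def2-TZVP//B3LYP-D3(BJ)/def2-SVP, in electronic energy in the gas phase, raises the barrier, counted from the separated molecules, by 8.1 kcal/mol.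

Which number remains when both refinements of the free energy are applied at the reference level? The calculation gives a barrier of 19.2 kcal/mol in free energy (low modes after Grimme, 1 M) above the separated molecules at ωB97M-V/def2-TZVP//B3LYP-D3(BJ)/def2-SVP in the gas phase.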